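`CC(=O)/[CH:9]=[N+:1](/C)[O-:7].FC(F)(F)C(F)(F)[CH:3]=[CH2:5]`

Five atoms make up the ring in which the bonds change: C9, N1 and O7 of one molecule, C3 and C5 of the other. Written out with these labels, the step is `CC(=O)/[CH:9]=[N+:1](/C)[O-:7].FC(F)(F)C(F)(F)[CH:3]=[CH2:5]>>CC(=O)[C@H:9]1[N:1](C)[O:7][C@@H:3](C(F)(F)C(F)(F)F)[CH2:5]1`. As drawn, from left to right, this step is a 1,3-dipolar cycloaddition of a nitrone to an alkene.

In the nitrone `CC(=O)/[CH:9]=[N+:1](/C)[O-:7]`, C9 is double-bonded to N1 and bears an acetyl group and one hydrogen. N1 carries a methyl group and a formal positive charge, and O7, singly bonded to N1, carries a formal negative charge. In the alkene `FC(F)(F)C(F)(F)[CH:3]=[CH2:5]`, C3 is double-bonded to C5; C3 bears the pentafluoroethyl group and one hydrogen, and C5 is a methylene end.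

The drawn product is `CC(=O)[C@H:9]1[N:1](C)[O:7][C@@H:3](C(F)(F)C(F)(F)F)[CH2:5]1`. Its ring runs from C9 to N1, O7, C3, C5 and back to C9; N1 and O7 carry no formal charge there, the acetyl group stays on C9 and the pentafluoroethyl group on C3. Two bonds form, C9-C5 and O7-C3. C9-N1 drops to a single bond, and C5-C3 drops to a single bond. N1 and O7 are joined by a single bond on both sides of the drawing. The transition state on this path is exo, with the carbonyl of the acetyl group s-trans to the reacting C9-N1 double bond.

Now the path itself, read at C9, C5, O7 and C3. From here on, the level here is B3LYP-D3(BJ)/def2-SVP in the gas phase and the kind of energy electronic energy, save where another is named; a barrier is measured from the complex of the two partners. By bond order is meant the Wiberg bond order in the IAO basis. How far apart do C9 and C5 stand at the first point to look at, and O7 and C3? 3% of the way along the stretch of the path in which the bonds change the electronic energy at B3LYP-D3(BJ)/def2-SVP in the gas phase lies 4.3 kcal/mol above the complex of the two partners; C9-C5 measures 2.70 Å (bond order 0.06), O7-C3 measures 2.55 Å (0.07).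

Where does the transition state lie? The transition state is reached at 50% of the stretch of the path in which the bonds change.

How high does it stand? The climb comes out as a 12.4 kcal/mol barrier at B3LYP-D3(BJ)/def2-SVP in the gas phase, in electronic energy, above the complex of the two partners. Beside it stands a 15.2 kcal/mol barrier at ωB97M-V/def2-TZVP//B3LYP-D3(BJ)/def2-SVP in the gas phase, in electronic energy, above the complex of the two partners.

How far have the bond changes come there? Judged by how far the bond changes have come at the transition state, 39% on average (under 40% early, over 60% late), the transition state is early; the per cent of the stretch says where it lies on the way, which is another measure. Along the path the bonds change in one stage.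

What lengths and bond orders do C9-C5 and O7-C3 reach beyond the transition state? 98% of the way along the stretch of the path in which the bonds change the electronic energy at B3LYP-D3(BJ)/def2-SVP in the gas phase lies 13.6 kcal/mol below the complex of the two partners; C9-C5 measures 1.59 Å (bond order 0.93), O7-C3 measures 1.60 Å (0.86). From the point at 98% of that stretch the energy has 10.5 kcal/mol yet to fall to the minimum at the product end of the path. The step as a whole has a reaction energy of -24.1 kcal/mol at B3LYP-D3(BJ)/def2-SVP in the gas phase, in electronic energy, between the minima at the two ends of the path.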